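Notes to self, one change, one cycloaddition. Same dipole in both members: `C/[N:4]=[N+:9](\C)[N-:7]C(=O)OC`. As drawn, N9 carries the plus charge and a methyl group, N7 carries the minus charge and a methoxycarbonyl group of its own, and N4 carries a methyl group. The alkene is what varies: `[CH2:1]=[CH:8]C(=O)OC` in the methoxycarbonyl member, `[CH2:1]=[CH:8]CC#N` in the cyanomethyl member. N4-C8 and N7-C1 both form, so a ring of five atoms closes through N7, N9, N4, C8 and C1. C1 bears only hydrogens. The varied group stands on C8, an atom that gains a bond. In the methoxycarbonyl member the ester carbon sits directly on C8, while in the cyanomethyl member a methylene stands between C8 and the cyano group.

From the structures alone, the forecaster pictured the dipole as electron-rich overall. It reasoned that the dipole's filled orbital would dominate and that an alkene with a lowered empty orbital should give the lower barrier. The cyanomethyl alkene should act as a plain terminal olefin with slight inductive help. The forecaster expected the directly attached ester to bring the empty orbital down. The forecaster concluded that the methoxycarbonyl member would have the lower barrier, and it guessed a figure for the gap.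

The level is ωB97M-V/def2-TZVP//B3LYP-D3(BJ)/def2-SVP in the gas phase and the energies are given in electronic energy, unless something else is named; a barrier is counted from the separated molecules. The members are compared by their exo transition states, and the endo ones are left out. The blind forecast that the methoxycarbonyl member would have the lower barrier holds: the barrier in electronic energy above the separated molecules at ωB97M-V/def2-TZVP//B3LYP-D3(BJ)/def2-SVP in the gas phase for the methoxycarbonyl member, 5.0 kcal/mol, is lower than that for the cyanomethyl member, 7.2 kcal/mol. On the size of the gap, the blind forecast of 4.0 kcal/mol for the gap by which the methoxycarbonyl member would lie below the other, both barriers taken in electronic energy above the separated molecules at ωB97M-V/def2-TZVP//B3LYP-D3(BJ)/def2-SVP in the gas phase, came out 1.8 kcal/mol too large, which counts as a hit. Member against member, the barrier in electronic energy above the separated molecules at ωB97M-V/def2-TZVP//B3LYP-D3(BJ)/def2-SVP in the gas phase of the cyanomethyl member lies 2.2 kcal/mol above that of the methoxycarbonyl member.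

Now the transition states. By bond order is meant the Wiberg bond order in the IAO basis, by charge the IAO charge, at B3LYP-D3(BJ)/def2-SVP. Start with N4-C8, the new bond on the carbon that carries the group. The two members are about the same in the N4-C8 distance and the charge on N7, all at the transition state. Now N7-C1, the new bond at the methylene end of the alkene. N7-C1 at the transition state of the cyanomethyl member, 2.10 Å, is longer than that bond at the transition state of the methoxycarbonyl member, 2.02 Å. Inside the methoxycarbonyl member, N4-C8 at the transition state of the methoxycarbonyl member, 2.19 Å, is longer than N7-C1, 2.02 Å. Inside the cyanomethyl member, N7-C1 at the transition state of the cyanomethyl member, 2.10 Å, is shorter than N4-C8, 2.17 Å, and N7-C1 and N4-C8 are about equally far along at the transition state of the cyanomethyl member. Along the path, the transition state of the methoxycarbonyl member is central, while the transition state of the cyanomethyl member is early.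

Charges next, atom by atom along the new bonds. On the dipole end, the charge on N4 at the transition state of the cyanomethyl member, -0.22 e, is more negative than that at the transition state of the methoxycarbonyl member, -0.17 e. At the substituted carbon, the charge on C8 at the transition state of the methoxycarbonyl member, -0.21 e, is more negative than that at the transition state of the cyanomethyl member, -0.12 e, and at the methylene carbon, the charge on C1 at the transition state of the cyanomethyl member, -0.25 e, is more negative than that at the transition state of the methoxycarbonyl member, -0.22 e.

The step ends at the saturated ring, and the reaction energy in electronic energy between the separate, relaxed molecules of the two sides at ωB97M-V/def2-TZVP//B3LYP-D3(BJ)/def2-SVP in the gas phase for the cyanomethyl member, -44.4 kcal/mol, is lower than that for the methoxycarbonyl member, -42.6 kcal/mol. Same two barriers again, from the method of the geometries: the barrier in electronic energy above the separated molecules at B3LYP-D3(BJ)/def2-SVP in the gas phase for the methoxycarbonyl member, -1.6 kcal/mol, is lower than that for the cyanomethyl member, 0.6 kcal/mol.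

Does the N7-C1 distance at the transition state go along with the barrier here?

In this pair the lower barrier in electronic energy above the separated molecules at ωB97M-V/def2-TZVP//B3LYP-D3(BJ)/def2-SVP in the gas phase goes with the shorter N7-C1 distance at the transition state.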